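The reaction as drawn, `C[S@@+:1]([CH2-:6])[C@H:9](C)[CH3:5]>>C[S:1][CH3:6].C[CH:9]=[CH2:5]`, starts from a sulfur, S1, with a formal positive charge. S1 carries a methyl group, the negatively charged methylene carbon C6 and the carbon C9. C9 bears a methyl group, a hydrogen and the carbon C5, and C5 carries H5 among its hydrogens. In the drawing H5-C6 forms, H5-C5 and C9-S1 break, and C5-C9 rises to a double bond. The two products are the sulfide `CSC` and the alkene `C=CC`.

As drawn, from left to right, this step is an alpha',beta elimination of a free sulfonium ylide over five centres, the ylide carbon taking the beta hydrogen, giving an alkene and a sulfide.

The forecaster reasoned that the charge-separated ylide starts high in energy against two neutral closed-shell molecules. It reasoned that a new carbon-hydrogen bond at C6 and a carbon-carbon double bond should more than repay the loss of the carbon-sulfur bond and a beta carbon-hydrogen bond. A strongly exothermic step should result. The forecaster thought that the basic ylide carbon should lie close to the beta hydrogens and that the hydrogen transfer should be well set up. It expected the main cost to lie in a puckered cyclic transition structure and in a partial loss of charge stabilisation.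

What follows is electronic energy at ωB97M-V/def2-TZVP on geometries from B3LYP-D3(BJ)/def2-SVP in the gas phase wherever nothing else is named, with each barrier counted from the reactant at its lowest located minimum. The climb to the saddle point comes out as a 22.0 kcal/mol barrier in electronic energy above the reactant at its lowest located minimum at ωB97M-V/def2-TZVP//B3LYP-D3(BJ)/def2-SVP in the gas phase. On the height of that climb, the blind forecast of 20.0 kcal/mol for the barrier in electronic energy above the reactant at its lowest located minimum at ωB97M-V/def2-TZVP//B3LYP-D3(BJ)/def2-SVP in the gas phase was 2.0 kcal/mol too low, which counts as a hit.

Zero-point energy is the next term to consider, and with it the step has a 20.1 kcal/mol barrier in electronic energy with zero-point energy above the reactant at its lowest located minimum at ωB97M-V/def2-TZVP//B3LYP-D3(BJ)/def2-SVP in the gas phase. Turning to enthalpy, the calculation assigns a 19.6 kcal/mol barrier in enthalpy above the reactant at its lowest located minimum at ωB97M-V/def2-TZVP//B3LYP-D3(BJ)/def2-SVP in the gas phase. Harmonic free energy then brings a 20.4 kcal/mol barrier in free energy (harmonic, 1 atm) above the reactant at its lowest located minimum at ωB97M-V/def2-TZVP//B3LYP-D3(BJ)/def2-SVP in the gas phase.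

The treatment of low modes after Grimme gives each vibration an entropy between that of a harmonic oscillator and that of a free rotor, closer to the rotor the softer the vibration, and it leaves zero-point energy and enthalpy harmonic. Under that treatment the step has a 20.5 kcal/mol barrier in free energy (low modes after Grimme, 1 atm) above the reactant at its lowest located minimum at ωB97M-V/def2-TZVP//B3LYP-D3(BJ)/def2-SVP in the gas phase.

The standard state remains as the last choice on this list of kinds. A change of standard state brings a 20.4 kcal/mol barrier in free energy (harmonic, 1 M) above the reactant at its lowest located minimum at ωB97M-V/def2-TZVP//B3LYP-D3(BJ)/def2-SVP in the gas phase. With the low modes treated as above, the same standard state brings a 20.5 kcal/mol barrier in free energy (low modes after Grimme, 1 M) above the reactant at its lowest located minimum at ωB97M-V/def2-TZVP//B3LYP-D3(BJ)/def2-SVP in the gas phase.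

The step ends in products. The path closes with a -31.5 kcal/mol reaction energy in electronic energy between the minima at the two ends of the path at ωB97M-V/def2-TZVP//B3LYP-D3(BJ)/def2-SVP in the gas phase. The same path carries a -35.7 kcal/mol reaction energy in electronic energy between the minima at the two ends of the path at B3LYP-D3(BJ)/def2-SVP in the gas phase. A further count gives a -26.6 kcal/mol reaction energy in electronic energy between the separate, relaxed molecules of the two sides at ωB97M-V/def2-TZVP//B3LYP-D3(BJ)/def2-SVP in the gas phase. The blind forecast of -35.0 kcal/mol for the reaction energy in electronic energy between the separate, relaxed molecules of the two sides at ωB97M-V/def2-TZVP//B3LYP-D3(BJ)/def2-SVP in the gas phase was 8.4 kcal/mol too low.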